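Notes to self on the formyl shift in `C/[C:6](N)=[C:5](/N)[O:4][CH:9]=O`. On seeing the structures, the forecaster thought of a formyl group moving from oxygen to carbon across a double bond. The forecaster pictured this as a four-centre process that should be hard when nothing helps it along. The forecaster reasoned that the two amino groups would help here. To the forecaster, the amino group on C6 should push that carbon toward the formyl carbon C9, but this premise is mistaken: an amino group makes the far carbon of a double bond nucleophilic, so it is the one on C5 that activates C6. The forecaster argued that the amino group on C5 would steady the positive charge expected to build there while O4 becomes a carbonyl oxygen. The forecaster concluded that the new bond and the breaking bond, meeting at the same formyl carbon, should change fairly evenly, and that the transition state should be central. The forecaster expected the four-membered geometry to cost energy. The forecaster reasoned that the supposed push and pull of the amino groups (probably a mistaken picture, as both are π donors), and the energy expected to be released on making a carbon-carbon bond and an amide carbonyl, should keep the barrier in the lower range for shifts of this kind.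

Now the structures themselves, with labels: `C/[C:6](N)=[C:5](/N)[O:4][CH:9]=O>>C[C@:6](N)([CH:9]=O)[C:5](N)=[O:4]`. In the reactant, C9 is the formyl carbon and hangs on O4, which hangs on C5. C5 is double-bonded to C6, and C6 carries the methyl group and one amino group. In the product, C9 sits on C6, and O4 is the carbonyl oxygen of the amide at C5. So C6-C9 forms and C9-O4 breaks. C5-O4 rises to a double bond, and C5-C6 drops to a single bond. The reacting atoms C6, C5, O4 and C9 make a ring of four atoms at the transition state. On the course of the reaction the calculation finds that the path runs in one stage.

Geometry next. For the new carbon-carbon bond the calculation gives a C6-C9 distance of 2.12 Å at the transition state, against a C6-C9 distance of 1.53 Å at the product end of the path. On this length: the blind forecast of 2.05 Å for C6-C9 at the transition state came out 0.07 Å too short, which counts as a hit. For the ester bond the calculation gives a C9-O4 distance of 1.34 Å at the reactant end of the path and a C9-O4 distance of 1.65 Å at the transition state. On this length: the forecast of 1.80 Å for C9-O4 came out 0.15 Å too long, which counts as a hit.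

How far have the bonds come at the saddle point? A convention to fix for these notes: by bond order is meant the Wiberg bond order in the IAO basis, by charge the IAO charge, at B3LYP-D3(BJ)/def2-SVP. The calculation gives a bond order of 0.35 for C6-C9 at the transition state and a bond order of 0.59 for C9-O4. The two bonds of the backbone show a bond order of 1.17 for C5-O4 and a bond order of 1.21 for C5-C6. In terms of progress, C6-C9 stands at 35% of its change in bond order, and C9-O4 stands at 47% of its change in bond order. By the calculation, the two forming and breaking bonds have made 41% of their change in bond order on average, and it also gives a synchronicity of 0.86 at the transition state. On the position of the transition state: the blind forecast that the transition state would be central holds: this is a central transition state.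

Charges, each atom beside its own starting value. For the formyl carbon the calculation gives 0.40 e on C9 at the reactant end of the path and 0.32 e on C9 at the transition state. For the oxygen it gives -0.31 e on O4 at the reactant end of the path and -0.45 e on O4 at the transition state. For the attacking carbon it gives 0.00 e on C6 at the reactant end of the path and -0.04 e on C6 at the transition state.

Energies come at the end of these notes, with the convention written down once: the level is M06-2X/def2-TZVP//B3LYP-D3(BJ)/def2-SVP in the gas phase and the energies are given in electronic energy, unless something else is named; a barrier is counted from the minimum at the reactant end of the path. Across the whole step the calculation gives a -17.9 kcal/mol reaction energy in electronic energy between the minima at the two ends of the path at M06-2X/def2-TZVP//B3LYP-D3(BJ)/def2-SVP in the gas phase. For the climb to the four-membered saddle point the calculation gives a barrier in electronic energy above the minimum at the reactant end of the path at M06-2X/def2-TZVP//B3LYP-D3(BJ)/def2-SVP in the gas phase that comes to 37.0 kcal/mol. On the barrier: the blind forecast of 32.0 kcal/mol for the barrier in electronic energy above the minimum at the reactant end of the path at M06-2X/def2-TZVP//B3LYP-D3(BJ)/def2-SVP in the gas phase came out 5.0 kcal/mol too low.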